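`CC(=O)OC[C:5]1=[C:8](C(F)(F)F)[CH2:9][S:1](=O)(=O)[CH2:7]1>>CC(=O)OC[C:5]([C:8](C(F)(F)F)=[CH2:9])=[CH2:7].O=[S:1]=O`

`COC(=O)[C:5]1=[C:8](C(F)(F)F)[CH2:9][S:1](=O)(=O)[CH2:7]1>>COC(=O)[C:5]([C:8](C(F)(F)F)=[CH2:9])=[CH2:7].O=[S:1]=O`

Taken from left to right as drawn, the one reaction is a cheletropic loss of sulfur dioxide from a 3-sulfolene to a diene and so is the other.

The acetoxymethyl member and the methoxycarbonyl member share the same core on the left-hand side: a five-membered ring of S1, C7, C5, C8 and C9. S1 carries two oxygens and is bonded to the methylene carbons C7 and C9, a double bond joins C5 and C8, and a trifluoromethyl group sits on C8. On the right-hand side of each reaction stand two separate molecules: sulfur dioxide, which is S1 with its two oxygens, and an open-chain diene.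

Here is the bookkeeping for both members. C9-S1 breaks and C7-S1 breaks, so the ring is gone and S1 leaves the carbon skeleton. C9-C8 rises to a double bond, C5-C7 rises to a double bond, and C8-C5 drops to a single bond. The chain now runs from the methylene end C9 through C8 and C5 to the methylene end C7.

The one change from member to member is the group on C5. In the acetoxymethyl member, C5 carries a methylene carbon bonded to the oxygen of an acetate. In the methoxycarbonyl member, C5 carries the carbonyl carbon of a methyl ester. On both sides of the reaction, that group sits on an atom whose bonds change: C5 is a ring carbon on the left-hand side and an inner diene carbon on the right-hand side.

For both members the reaction energy is taken between the separate, relaxed molecules of the two sides, right-hand side less left-hand side; only the medium changes; the reaction energies stay electronic and at B3LYP-D3(BJ)/def2-SVP; the same structures, those optimised in the gas phase, are used in both media; which member has the lower, that is the more negative, reaction energy is said only for differences above 1.0 kcal/mol.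

Taken in the gas phase, the reaction energy is 8.4 kcal/mol in the acetoxymethyl member's case and 6.3 kcal/mol in the methoxycarbonyl member's, so that the methoxycarbonyl member lies 2.1 kcal/mol lower.

The acetoxymethyl member has a reaction energy of 10.1 kcal/mol in a conductor-like polarizable continuum model of toluene, the methoxycarbonyl member one of 7.8 kcal/mol; the methoxycarbonyl member's reaction energy is the lower of the two, by 2.3 kcal/mol.

The methoxycarbonyl member's reaction energy less the acetoxymethyl member's equals the energy of an exchange on paper, in which the methoxycarbonyl member's reaction runs forwards and the acetoxymethyl member's backwards.

Putting the conductor-like model of toluene in place of the gas phase shifts the acetoxymethyl member's reaction energy by +1.7 kcal/mol and the methoxycarbonyl member's by +1.5 kcal/mol; the difference reads -2.1 kcal/mol in the gas phase and -2.3 kcal/mol in the conductor-like model of toluene and so changes by 0.2 kcal/mol.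

From 285 reactions of this class 365 pairs were formed and counted: a pair's difference changes by a median of 0.2 kcal/mol, against 1.7 kcal/mol for a reaction energy alone, both as sizes; in eight pairs out of ten the change is 0.5 kcal/mol or less; a lower member can be named in the gas phase in 269 pairs: in the conductor-like model of toluene the same member is lower in 262, the other in none, and the call is too close in 7; this pair was itself counted.

For one more pair from the class, take the difference in the conductor-like model of toluene to be its value in the gas phase: within 0.5 kcal/mol of that value eight times out of ten; in 262 of the 269 ranked pairs the lower member stays the same; the 0.2 kcal/mol of a difference compares with 1.7 kcal/mol for a reaction energy on its own: at least double; what is measured is the change of medium, not the error of the continuum model.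

In this pair the difference changes by 0.2 kcal/mol, within the rule's 0.5 kcal/mol; the methoxycarbonyl member stays the lower member, in the gas phase and in the conductor-like model of toluene.

How often such an estimate holds was counted on some computed cases of the class; for further cases it may hold less often.

A basis as small as def2-SVP describes oxidised sulfur poorly. On the same geometries the more reliable ωB97M-V/def2-TZVP gives gas-phase reaction energies of +17.3 kcal/mol for the acetoxymethyl member and +14.4 kcal/mol for the methoxycarbonyl member.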